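Which groups sit next to the metal in this step, and what does the step cost? Take the drawing: `NC(=O)c1ccc2c(-c3ccccc3)cc([CH:2]=[O:3])c-2cc1.[IrH+:1]<-1<-2<-3<-4<-5([N:5](CC[NH2:7]5)S(=O)(=O)c5ccc(cc5)C)<-[c]5([c]1(C)[c]4([c]3([c-]25C)C)C)C>>NC(=O)c1ccc2c(-c3ccccc3)cc([CH2:2][OH:3])c-2cc1.[Ir+:1]1<-2<-3<-4<-5(<-[c]6([c-]2(C)[c]5([c]3(C)[c]64C)C)C)[NH:7]CC[N:5]1S(=O)(c1ccc(cc1)C)=O`

At the start Ir1 holds pentamethylcyclopentadienyl and a tosylated ethylenediamine. Ir1 also holds H1, and N7 of the diamine carries H7. The other molecule is an aldehyde: C2 is bonded to O3 and to a five-membered ring, which also bears a phenyl group and is fused to a seven-membered ring carrying an amide. What happens here is the reduction of a carbonyl group by an iridium hydride and the amine bound beside it. As the drawing has it, C2-H1 and O3-H7 form while Ir1-H1 and N7-H7 break. The source of both geometries and energies is the neural network potential OrbMol v2. The whole is neutral, as the charges drawn on the metal and on its ring cancel. The two molecules form a single complex at the start and at the end. The aromatic ring on C2 points away from the ring ligand of Ir1, and the opposite arrangement was not computed.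

The forecaster saw the drawing, the kind of step, the method and a note on the starting form, and no number. The forecaster took H1 as made hydridic by the electron-rich ring ligand, and the sulfonyl group on N5 as what made the amido product viable. It pictured N7-H7 already hydrogen-bonded to O3, with H1 reaching C2 first and H7 following late in one concerted outer-sphere move. It judged C2 less electrophilic than in an ordinary aromatic aldehyde, as the electron-rich five-membered ring pushed density into the carbonyl, and it thought the loss of that donation on reduction added a little to the barrier. With a bound complex as the reference and no charge separation, it settled on a modest climb. It weighed the new carbon-hydrogen bond and the alcohol against the lost metal hydride, and called the step mildly uphill. It reasoned that such a step pointed to a fairly central saddle point.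

Now for what came out. OrbMol v2 approximates ωB97M-V/def2-TZVPD; a small network taught at that level on similar steps corrected the electronic energies. Zero-point energy is left out of the electronic energies, while a hydrogen moves in this step. Gas-phase electronic energy is meant, counted from the first minimum. The step demands a climb of 26.6 kcal/mol to the saddle point. The barrier counts from a single conformer and arrangement of the partners, and a lower one may exist. For the barrier the forecast stood at 9.0 kcal/mol, 17.6 kcal/mol too low. Counted from the start, the final form is 7.0 kcal/mol higher, which leaves a return barrier of 19.6 kcal/mol. On end minus start the forecaster said 3.0 kcal/mol, which is 4.0 kcal/mol too low.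

Now turn to the geometry. At the transition state the hydride lies nearer to carbon than to the metal but still bridges both, and the proton is on the move. Follow H1 first. Ir1-H1 is 1.59 Å in the starting form and 1.95 Å at the top of the barrier. The guess of 1.72 Å for Ir1-H1 at the saddle was 0.23 Å too short. At the top of the barrier C2-H1 is 1.22 Å, in the final form 1.10 Å. The guess for C2-H1 at the transition state, 1.60 Å, was 0.38 Å too long. The angle Ir1-H1-C2 is 146° at the top of the barrier. Then follow H7. N7-H7 is 1.02 Å in the starting form and 1.13 Å at the top of the barrier. No length is given for O3-H7 in the transition state, where the method is less sure. O3-H7 is 0.98 Å in the final form. Last, look at O3-C2 and at the bonds from Ir1 to nitrogen. In the starting form O3-C2 is 1.23 Å, at the top of the barrier 1.33 Å, in the final form 1.42 Å. Ir1-N7 reads 2.10 Å at the top of the barrier, against 2.13 Å in the starting form and 1.98 Å in the final form. Ir1-N5 moves from 2.10 Å through 2.06 Å at the top of the barrier to 2.01 Å. The remaining steps of the cycle were not calculated.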